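Let us put the two molecules side by side and read what sits on the reacting atoms. One partner is `C/[CH:5]=[CH:6]\N`: a carbon-carbon double bond between C5 and C6, with a methyl group on C5 and an amino group on C6. The other is `C#[C:8][C:1](C)=O`: C1 is a carbonyl carbon that carries a methyl group and the oxygen, and it is bonded to C8, the inner carbon of a terminal alkyne. The product is `C#[C:8][C@@H:6](N)[C@@H:5](C)[C:1](C)=O`. There the acetyl carbon C1 is attached to C5, and the alkynyl carbon C8 is attached to C6, next to the amino group.

So the bookkeeping is this. C1-C5 forms. C8-C6 forms. C1-C8 breaks, which takes the alkynyl group off the carbonyl carbon. C6-C5 drops to a single bond. The reacting atoms C1, C5, C6 and C8 make up a ring of four atoms at the transition state.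

We write our questions on the board. Do the bonds change in a sequence, and if so, in which? Where on the path does the transition state lie? How high is it?

Two conventions are needed. For everything on how bonded a pair of atoms is, bond orders are Wiberg bond orders in the IAO basis. For the energies, the level is B3LYP-D3(BJ)/def2-SVP in the gas phase and the energies are given in electronic energy, unless something else is named; a barrier is counted from the complex of the two partners.

Now we walk from the reactant end. The thing to look at is the carbonyl carbon and its two contacts, the one to C5 and the one to C8, and beside them the gap from C8 to C6. The calculation finds that at 25% of the stretch of the path in which the bonds change the electronic energy at B3LYP-D3(BJ)/def2-SVP in the gas phase is 32.9 kcal/mol above the complex of the two partners, with C1-C5 at 1.92 Å (bond order 0.41), C8-C6 at 2.58 Å (0.02), C1-C8 at 1.50 Å (0.96).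

That leads to the question of sequence, and the computed path says that along the path C1-C5 changes before C8-C6. For the carbonyl carbon's own two bonds, along the path C1-C5 changes before C1-C8.

Next we ask where the top is. In the calculation the transition state comes at 55% of the stretch of the path in which the bonds change. The four-membered arrangement there shows that at the transition state, C1-C5 is further along than C8-C6.

How high is that top? The path's own answer is a barrier in electronic energy above the complex of the two partners at B3LYP-D3(BJ)/def2-SVP in the gas phase that comes to 49.3 kcal/mol. Energies recomputed on the same geometries yield a barrier in electronic energy above the complex of the two partners at ωB97M-V/def2-TZVP//B3LYP-D3(BJ)/def2-SVP in the gas phase that comes to 47.3 kcal/mol.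

Beyond the top, we turn to the alkynyl carbon C8. It stands between the carbon it is leaving, C1, and the carbon it is going to, C6, and its two distances are what we want to see, along with the energy. On the product side of the top, at 76% of the stretch of the path in which the bonds change the electronic energy at B3LYP-D3(BJ)/def2-SVP in the gas phase is 36.3 kcal/mol above the complex of the two partners, with C1-C5 at 1.56 Å (bond order 0.90), C8-C6 at 1.98 Å (0.59), C1-C8 at 2.09 Å (0.21).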